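How high is the barrier for this step, and how far does that number differ from one level of theory to another?

Start with the groups in the drawing: `O=[c:3]1[o:4][n:2][c:7](-[c:6]2ccccc2-c2cccnc2)[o:1]1>>O=[C:3]=[O:4].c1cncc(-c2cccc[c:6]2[N:2]=[C:7]=[O:1])c1`. The molecule on the left holds a five-membered ring. In that ring, C3 carries a carbonyl oxygen and stands between O4 and O1. C7 stands between O1 and N2, and it carries a benzene ring through C6. The ring carbon next to C6 bears a pyridine ring.

Now compare the two sides. C6-N2 forms, while C6-C7, N2-O4 and C3-O1 break. O4-C3 and C7-O1 each rise to a double bond. So C6 ends up bound to N2, and C3 leaves with O4 and its carbonyl oxygen as carbon dioxide.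

As drawn, from left to right, this step is a loss of carbon dioxide from a dioxazolone to an isocyanate (the Lossen type).

The saddle point and the minima on both sides were optimised at B3LYP-D3(BJ)/def2-SVP, and every other level here is a single point on those geometries. Two questions are open. How high is the saddle point at the geometry's own level, and what does each single point make of it?

Throughout, energies are given in electronic energy at B3LYP-D3(BJ)/def2-SVP in the gas phase, unless something else is named, and a barrier is counted from the reactant at its lowest located minimum. For the geometry's own level, the calculation finds a barrier in electronic energy above the reactant at its lowest located minimum at B3LYP-D3(BJ)/def2-SVP in the gas phase that comes to 37.8 kcal/mol. Between the two sides it finds a reaction energy in electronic energy between the separate, relaxed molecules of the two sides at B3LYP-D3(BJ)/def2-SVP in the gas phase that comes to -44.3 kcal/mol.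

Now for the single points, taken one at a time. What comes out when the dispersion correction is dropped and the basis set is exchanged? On the same geometries, the first of these levels has a barrier in electronic energy above the reactant at its lowest located minimum at B3LYP/6-31G(d)//B3LYP-D3(BJ)/def2-SVP in the gas phase that comes to 37.4 kcal/mol. For the two sides, this level has a reaction energy in electronic energy between the separate, relaxed molecules of the two sides at B3LYP/6-31G(d)//B3LYP-D3(BJ)/def2-SVP in the gas phase that comes to -42.5 kcal/mol. In electronic energy in the gas phase, the change from B3LYP-D3(BJ)/def2-SVP to B3LYP/6-31G(d)//B3LYP-D3(BJ)/def2-SVP moves the barrier, counted from the reactant at its lowest located minimum, by 0.4 kcal/mol, which counts as about the same.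

What happens with another functional on the basis set of the geometries? The next calculation comes to a barrier in electronic energy above the reactant at its lowest located minimum at PBE0-D3(BJ)/def2-SVP//B3LYP-D3(BJ)/def2-SVP in the gas phase that comes to 45.4 kcal/mol. Its figure for the two sides is a reaction energy in electronic energy between the separate, relaxed molecules of the two sides at PBE0-D3(BJ)/def2-SVP//B3LYP-D3(BJ)/def2-SVP in the gas phase that comes to -39.0 kcal/mol. In electronic energy in the gas phase, the change from B3LYP-D3(BJ)/def2-SVP to PBE0-D3(BJ)/def2-SVP//B3LYP-D3(BJ)/def2-SVP raises the barrier, counted from the reactant at its lowest located minimum, by 7.6 kcal/mol.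

Two levels remain, and they share one functional on two different basis sets. With the first basis set, the computed result is a barrier in electronic energy above the reactant at its lowest located minimum at ωB97X-D/6-311+G(d,p)//B3LYP-D3(BJ)/def2-SVP in the gas phase that comes to 40.3 kcal/mol. Beside it stands a reaction energy in electronic energy between the separate, relaxed molecules of the two sides at ωB97X-D/6-311+G(d,p)//B3LYP-D3(BJ)/def2-SVP in the gas phase that comes to -46.7 kcal/mol. In electronic energy in the gas phase, the change from B3LYP-D3(BJ)/def2-SVP to ωB97X-D/6-311+G(d,p)//B3LYP-D3(BJ)/def2-SVP raises the barrier, counted from the reactant at its lowest located minimum, by 2.5 kcal/mol.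

With the second basis set, on the same geometries, the calculation arrives at a barrier in electronic energy above the reactant at its lowest located minimum at ωB97X-D/def2-TZVP//B3LYP-D3(BJ)/def2-SVP in the gas phase that comes to 42.8 kcal/mol. For the two sides it yields a reaction energy in electronic energy between the separate, relaxed molecules of the two sides at ωB97X-D/def2-TZVP//B3LYP-D3(BJ)/def2-SVP in the gas phase that comes to -45.1 kcal/mol. In electronic energy in the gas phase, the change from B3LYP-D3(BJ)/def2-SVP to ωB97X-D/def2-TZVP//B3LYP-D3(BJ)/def2-SVP raises the barrier, counted from the reactant at its lowest located minimum, by 5.0 kcal/mol.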